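`OC[C:1]([CH2:9][O:8][CH:4]=[CH2:2])=[CH2:7]>>OC[C:1](=[CH2:9])[CH2:7][CH2:2][CH:4]=[O:8]`

`Fc1ccccc1[C:1]([CH2:9][O:8][CH:4]=[CH2:2])=[CH2:7]>>Fc1ccccc1[C:1](=[CH2:9])[CH2:7][CH2:2][CH:4]=[O:8]`

Taken from left to right as drawn, the one reaction is a Claisen-type [3,3]-sigmatropic rearrangement of an allyl vinyl or allyl aryl ether, sulfide or amine and so is the other.

A single group separates the two reactions: a hydroxymethyl group on C1 in the hydroxymethyl member, a 2-fluorophenyl group on C1 in the 2-fluorophenyl member, joined there through a ring carbon whose neighbour in the ring bears the fluorine. On the left-hand side of each reaction stands an ether: O8 links the vinyl unit, C4 double-bonded to C2, to the methylene carbon C9, and C9 is attached to C1, which carries the terminal methylene C7 through a double bond. On the right-hand side stands an open-chain aldehyde with C4 and O8 as its carbonyl; the chain runs from C4 through C2 and C7 to C1, where C9 is a terminal methylene. In both members the right-hand side has a new bond C2-C7, and O8-C9 is lost. C4-O8 rises to a double bond, and so does C9-C1; C2-C4 and C1-C7 each drop to a single bond. C1 is thus one of the atoms whose bonds change, and the varied group sits directly on it, on the left-hand side and on the right-hand side alike.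

Gas phase and electronic energy are common to the four reaction energies; right-hand side less left-hand side, taken between the reactant and the product, each at its lowest located minimum: that is either member's reaction energy; reaction energies are ranked with their signs, the more negative being the lower, and not ranked at 1.0 kcal/mol or less apart; the four numbers rest on the structures optimised at B3LYP-D3(BJ)/def2-SVP.

The hydroxymethyl member has a reaction energy of -20.1 kcal/mol at B3LYP-D3(BJ)/def2-SVP, the 2-fluorophenyl member one of -17.5 kcal/mol; the difference comes to 2.6 kcal/mol, and the lower value belongs to the hydroxymethyl member.

The reaction energies at ωB97M-V/def2-TZVP are -19.1 kcal/mol (the hydroxymethyl member) and -18.3 kcal/mol (the 2-fluorophenyl member): too close to call, the difference being 0.8 kcal/mol.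

The difference, the 2-fluorophenyl member's reaction energy less the hydroxymethyl member's, is itself a reaction energy: that of a formal exchange, the 2-fluorophenyl member's reaction run forwards and the hydroxymethyl member's run backwards.

Putting ωB97M-V/def2-TZVP in place of B3LYP-D3(BJ)/def2-SVP shifts the hydroxymethyl member's reaction energy by +1.0 kcal/mol and the 2-fluorophenyl member's by -0.8 kcal/mol; the difference was +2.6 kcal/mol and becomes +0.8 kcal/mol: a change of 1.8 kcal/mol.

The count for this class covers 1,459 pairs built from 1,490 reactions: 0.7 kcal/mol is the median size of a difference's change, 1.1 kcal/mol that of a reaction energy's shift; in eight pairs out of ten the change is 1.5 kcal/mol or less; a lower member can be named at B3LYP-D3(BJ)/def2-SVP in 1,071 pairs: at ωB97M-V/def2-TZVP the same member is lower in 929, the other in 1, and the call is too close in 141; that count includes this pair.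

If a further pair from the class is to be judged, the difference at B3LYP-D3(BJ)/def2-SVP serves as the estimate at ωB97M-V/def2-TZVP, to within 1.5 kcal/mol eight times out of ten; the ranking is kept in 929 of 1,071 ranked pairs; for a single reaction energy the median shift is 1.1 kcal/mol, above the difference's 0.7 kcal/mol yet under two times that; the counts compare one setting with the other and give no verdict on either level.

Held against that rule, this pair's difference changes by 1.8 kcal/mol, outside the rule's 1.5 kcal/mol; and a ranking is possible at B3LYP-D3(BJ)/def2-SVP (the hydroxymethyl member lower) but not at ωB97M-V/def2-TZVP.

How often such an estimate holds was counted on some computed cases of the class; for further cases it may hold less often.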